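Take the drawing and read off the groups on the reacting atoms: `[H]/N=[CH:8]\[O:2]N.N[CH:1]=[O:9]>>[H]/N=[CH:8]\[O:9][CH:1](N)[O:2]N`. The class of this step gathers steps that start from two molecules, drawn from a public data set and recomputed alike, in each of which, as here, two carbon-oxygen bonds form, a carbon-oxygen bond breaks and a carbon-oxygen double bond becomes a single bond. For the class it counts which bonds change and which of them share an atom, nothing else in the molecules; no member has more than 10 non-hydrogen atoms. What sits on C8 in `[H]/N=[CH:8]\[O:2]N`? You find a hydrogen, a double bond to a nitrogen that bears a hydrogen of its own, and O2, which in turn carries an amino group. And on C1 in `N[CH:1]=[O:9]`, which is formamide? You find a hydrogen, an amino group and the double bond to O9. Which atoms are in play? There are four: C8 and O2 from the open chain, C1 and O9 from formamide. Now watch the oxygens. O2 changes carbon: C8-O2 breaks and O2-C1 forms. O9 takes up a second partner: C8-O9 forms, and C1-O9 drops to a single bond. At the saddle point the reacting atoms form a ring of four atoms. What do you have in the product, `[H]/N=[CH:8]\[O:9][CH:1](N)[O:2]N`? O9 now bridges C1 and C8. C1 bears four single bonds, to its hydrogen, its amino group, O9 and O2, and C8 bears O9 in place of O2.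

Geometries from B3LYP-D3(BJ)/def2-SVP; on them electronic energies in the gas phase, barriers from the separated molecules. This step's barrier reads 59.9 kcal/mol at M06-2X/def2-TZVP and 58.8 kcal/mol at ωB97M-V/def2-TZVP, a move by -1.1 kcal/mol. The class's own record, 102 steps computed alike: a median move of -2.1 kcal/mol, eight of ten from -3.4 kcal/mol to -1.1 kcal/mol: this step lies at the upper edge of that span. Add the class's median to a barrier at M06-2X/def2-TZVP: in eight of ten or more of these steps the sum lay within 1.3 kcal/mol of the barrier at ωB97M-V/def2-TZVP; on a next step of the class allow for as much. Left as it stands, this step's 59.9 kcal/mol at M06-2X/def2-TZVP lies 1.1 kcal/mol from its barrier at ωB97M-V/def2-TZVP; with the median added the sum reads 57.8 kcal/mol and misses by 1.0 kcal/mol: within the allowance. This step is itself among the 102 steps counted.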